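What happens to the bonds of this molecule when its carboxylic acid group changes place, and how far does the barrier of that step depend on the kind of calculation?

Start with the groups drawn on and next to the reacting atoms in `C/[N:6]=[C:1](\O)[CH2:9][C:4](=O)O>>C[N:6]([C:4](=O)O)[C:1](O)=[CH2:9]`.

What is called its class here: steps of two public data sets, computed anew, whose bonds form, break and change in order between the same elements and in the same pattern as this one's.

On the left, N6 carries a methyl group and is joined by a double bond to C1. C1 also carries a hydroxyl group, and its third neighbour is C9, a methylene carbon with two hydrogens. C9 in turn is bonded to C4, the carbon of a carboxylic acid group, which has one carbonyl oxygen and one hydroxyl group. The reacting atoms therefore make a chain that runs N6, C1, C9, C4, and the two ends of that chain, N6 and C4, have no bond between them in the reactant.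

Four bonds are involved. C4-N6 forms. C9-C4 breaks. C9-C1 rises to a double bond, and C1-N6 drops to a single bond. At the saddle point, these reacting atoms form a ring of four atoms. No hydrogen changes its place in the drawing, and the carboxylic acid group keeps both of its oxygens. Neither side carries a formal charge, and both sides hold the same atoms in the same numbers, so the product is an isomer of the reactant. What is new in the product is the carboxylic acid group on nitrogen: N6 now bears three carbon neighbours, the methyl carbon, C1 and C4, and C9 is a methylene end doubly bonded to C1, which still bears its hydroxyl group.

Counted from the minimum at the reactant end of the path: electronic energies, gas phase, geometries from B3LYP-D3(BJ)/def2-SVP throughout.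

At B3LYP/def2-SVP this step's barrier is 47.0 kcal/mol, at B3LYP-D3(BJ)/def2-SVP 46.5 kcal/mol: a move by -0.5 kcal/mol.

The 282 steps of its class computed alike show -0.1 kcal/mol in the median for that change, eight of ten between -0.8 kcal/mol and +0.5 kcal/mol: this step lies inside that span.

A small median move, -0.1 kcal/mol: what counts on a next step of this class computed alike is the allowance, 0.7 kcal/mol around the barrier at B3LYP/def2-SVP with the median added: it held in eight of ten or more of these steps.

For this step too the sum came within the allowance: 46.9 kcal/mol, 0.4 kcal/mol from its barrier at B3LYP-D3(BJ)/def2-SVP; with nothing added the two barriers lie 0.5 kcal/mol apart; this step is one of the 282 steps counted.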